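`FC(F)(F)c1c[c:6]([N:9]=[N+:8]=[N-:2])[n:7]cn1`

I start with what is drawn. The reactant is a six-membered ring with two ring nitrogens. One of them is N7. C6 is the ring carbon bonded to N7, and C6 also carries the azide group through N9. The chain runs from N9 to N8 to N2, and N2 is the terminal nitrogen. As drawn, N8 has a formal plus charge and N2 a formal minus charge. So the azide group sits right next to N7. On the other side of C6 comes a ring carbon with a hydrogen, and the carbon beyond that carries the trifluoromethyl group.

Here is the step: `FC(F)(F)c1c[c:6]([N:9]=[N+:8]=[N-:2])[n:7]cn1>>FC(F)(F)c1c[c:6]2[n:9][n:8][n:2][n:7]2cn1`

As drawn, from left to right, this step is an azide-tetrazole ring closure.

The right-hand side holds a new five-membered ring fused to the six-membered one. Its atoms are C6, N9, N8, N2 and N7. N7-N2 is the bond that forms, and it joins the terminal nitrogen of the chain to the ring. I count the atoms on both sides of the arrow, and they are the same atoms. The trifluoromethyl group stays on its carbon. I also keep C6-N9 and N8-N2 in view.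

I fix my terms now. The level is B3LYP-D3(BJ)/def2-SVP in the gas phase and the energies are given in electronic energy, unless something else is named; a barrier is counted from the minimum at the reactant end of the path. Also, by bond order is meant the Wiberg bond order in the IAO basis.

My eye goes to N7 and N2. How long is N7-N2 on the way up? In the calculation, 26% into the stretch of the path in which the bonds change, the electronic energy at B3LYP-D3(BJ)/def2-SVP in the gas phase stands at 19.6 kcal/mol above the minimum at the reactant end of the path; N7-N2 is 2.19 Å long (bond order 0.23).

Now I turn to the top of the path. Where does the transition state lie? Computed, the transition state lies at 50% of the stretch of the path in which the bonds change.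

How high is it? The computed path has a barrier in electronic energy above the minimum at the reactant end of the path at B3LYP-D3(BJ)/def2-SVP in the gas phase that comes to 21.7 kcal/mol. Beside it stands a barrier in electronic energy above the minimum at the reactant end of the path at ωB97M-V/def2-TZVP//B3LYP-D3(BJ)/def2-SVP in the gas phase that comes to 21.2 kcal/mol.

How far has the bond change come at that point? Judged by how far the bond change has come at the transition state, 39% (under 40% early, over 60% late), the transition state is early; the per cent of the stretch says where it lies on the way, which is another measure.

I note one plain fact on the profile. The path runs in one stage.

I go back to the new bond. Where does N7-N2 reach the midpoint of its change? On the computed path, N7-N2 reaches half of its change at 60% of the stretch of the path in which the bonds change.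

I stay with N7 and N2 for one more look. Next, 97% into the stretch of the path in which the bonds change, the electronic energy at B3LYP-D3(BJ)/def2-SVP in the gas phase stands at 8.9 kcal/mol above the minimum at the reactant end of the path; N7-N2 is 1.44 Å long (bond order 1.09). The point at 97% of that stretch is not the path's end: its energy stands 4.1 kcal/mol above the minimum at the product end of the path. The calculation gives a 4.8 kcal/mol reaction energy in electronic energy between the minima at the two ends of the path at B3LYP-D3(BJ)/def2-SVP in the gas phase.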